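How does this step run, and how far does its barrier depend on the kind of calculation: `C=[C:9](C)[CH:6](C)[CH:8](C)[CH:2]=O>>C/[CH:8]=[CH:6]\C.C=[C:9](C)[CH:2]=O`?

C9-C2 has to form, C6-C9 and C8-C2 have to break, and C6-C8 rises to a double bond. What is called its class here: steps of two public data sets, computed anew, whose bonds form, break and change in order between the same elements and in the same pattern as this one's.

Take the left-hand side, `C=[C:9](C)[CH:6](C)[CH:8](C)[CH:2]=O`, atom by atom. It is one open-chain molecule, an aldehyde that also carries a carbon-carbon double bond, and the four labelled carbons run along its backbone as C9, C6, C8, C2. C2 is the aldehyde carbon: it bears one hydrogen and a doubly bonded oxygen, and its third bond goes to C8. C8 bears one hydrogen and one methyl group. C6 bears the same pair and links C8 to C9. C9 is an alkene carbon, with a double bond to a methylene end, a methyl group and the link to C6. All four reacting atoms are carbon. The carbon-oxygen double bond and the double bond to the methylene end stand on the right-hand side as they stand on the left. At the saddle point C9, C6, C8 and C2 form a ring of four atoms.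

One molecule gives two. One of them, `C/[CH:8]=[CH:6]\C`, is butene, drawn cis, with its new double bond joining C6 and C8, each of these carbons now bearing one hydrogen and one methyl group. The other, `C=[C:9](C)[CH:2]=O`, is an unsaturated aldehyde in which the new bond C9-C2 joins the alkene carbon to the aldehyde carbon.

On geometries from B3LYP-D3(BJ)/def2-SVP throughout: electronic energies in the gas phase, with barriers from the minimum at the reactant end of the path. 84.9 kcal/mol at M06-2X/def2-TZVP, 85.6 kcal/mol at ωB97M-V/def2-TZVP: this step's barrier moves by +0.7 kcal/mol between the two. Among the 413 steps of its class computed alike the median move is +0.6 kcal/mol; between -0.9 kcal/mol and +1.7 kcal/mol lie eight of ten: this step lies inside that span. For a next step of this class computed alike: add the class's median to the barrier at M06-2X/def2-TZVP and allow for 1.5 kcal/mol: in eight of ten or more of these steps the sum lay that near the barrier at ωB97M-V/def2-TZVP. For this step the sum is 85.5 kcal/mol and the barrier at ωB97M-V/def2-TZVP 85.6 kcal/mol: 0.1 kcal/mol apart, within the allowance; with nothing added the two barriers lie 0.7 kcal/mol apart; this step is one of the 413 steps counted.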